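`C/[N+:9]([CH2-:1])=[CH:6]\c1ccc(F)cc1.CS[C:5]#[CH:7]>>CS[C:5]1=[CH:7][C@H:6](c2ccc(F)cc2)[N:9](C)[CH2:1]1`

`C/[N+:9]([CH2-:1])=[CH:6]\c1ccc(F)cc1.Br[C:5]#[CH:7]>>C[N:9]1[CH2:1][C:5](Br)=[CH:7][C@@H:6]1c1ccc(F)cc1`

The two reactions shown share their class: either one, taken from left to right as drawn, is a 1,3-dipolar cycloaddition of an azomethine ylide to an alkyne.

One change separates the two structures: C5 carries a methylthio group in the methylthio member and a bromine atom in the bromo member. On the left-hand side of each reaction stand two molecules. One is the ylide, common to both members: N9 has a formal plus charge and bears a methyl group, a single bond to C1 and a double bond to C6; C1 is a methylene end with a formal minus charge, and C6 bears a hydrogen and the fluorophenyl ring. The other is a terminal alkyne, C5 triply bonded to C7, with a hydrogen on C7. On the right-hand side stands one neutral molecule holding a ring of five atoms: N9, C1, C5, C7 and C6. Two bonds form, C6-C7 and C1-C5. No bond breaks. C6-N9 drops to a single bond. C7-C5, triple on the left, is a double bond on the right. Now the position of the group, in both members: it sits directly on C5, an atom whose bonds change. On the left C5 is one end of the alkyne; on the right it is a ring atom holding the new C1-C5 bond and the double bond to C7.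

The structures of reactants and products were optimised once, at B3LYP-D3(BJ)/def2-SVP, and both levels use them; only the level changes; the reaction energies stay electronic and in the gas phase; a reaction energy is, for both members, the difference between the separate, relaxed molecules of the two sides, left-hand side subtracted from right-hand side; a difference of 1.0 kcal/mol or less is too close to call; above that, the lower reaction energy is the more negative or less positive one.

The methylthio member's reaction energy at M06-2X/def2-TZVP amounts to -85.5 kcal/mol, the bromo member's to -89.7 kcal/mol: a difference of 4.2 kcal/mol, and the bromo member lies lower.

At ωB97M-V/def2-TZVP, -92.1 kcal/mol is computed as the reaction energy of the methylthio member, -96.7 kcal/mol as that of the bromo member; the bromo member's reaction energy is the lower of the two, by 4.6 kcal/mol.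

The difference, the bromo member's reaction energy less the methylthio member's, is itself a reaction energy: that of a formal exchange, the bromo member's reaction run forwards and the methylthio member's run backwards.

Putting ωB97M-V/def2-TZVP in place of M06-2X/def2-TZVP shifts the methylthio member's reaction energy by -6.6 kcal/mol and the bromo member's by -7.0 kcal/mol; the difference was -4.2 kcal/mol and becomes -4.6 kcal/mol: a change of 0.4 kcal/mol.

Within the class (876 counted pairs from 582 reactions), signs aside, the median is 5.6 kcal/mol for a reaction energy's shift and 0.4 kcal/mol for a difference's change, and 0.9 kcal/mol bounds the change in eight pairs out of ten; for the 762 pairs that can be ranked at M06-2X/def2-TZVP, the ranking at ωB97M-V/def2-TZVP is the same in 750, reversed in none and too close to call in 12; this pair was itself counted for the class.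

In the case of one more pair from this class, the difference at ωB97M-V/def2-TZVP can be put equal to the one at M06-2X/def2-TZVP, a rule that is off by 0.9 kcal/mol or less eight times out of ten; of the 762 ranked pairs the ranking survives in 750; one reaction energy alone shifts by 5.6 kcal/mol in the median, at least double the 0.4 kcal/mol of a difference; whether either level is right in itself, these counts do not say.

Carried over unchanged, this pair's difference would be off by 0.4 kcal/mol, within the 0.9 kcal/mol allowed; the ranking is the same both times: the bromo member lies lower at M06-2X/def2-TZVP and at ωB97M-V/def2-TZVP.

How often such an estimate holds was counted on some computed cases of the class; for further cases it may hold less often.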